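`C[C:4]#[N+:7][S-:3].C[C:9](C)=[CH:8]c1ccco1>>C[C:4]1=[N:7][S:3][C@@H:8](c2ccco2)[C:9]1(C)C`

`C[C:4]#[N+:7][S-:3].C[C:9](C)=[CH:8]CC#N>>C[C:4]1=[N:7][S:3][C@H:8](CC#N)[C:9]1(C)C`

Each of the two reactions drawn here, read from left to right, is a 1,3-dipolar cycloaddition of a nitrile sulfide to an alkene.

The two structures differ at one place, the group on C8: the 2-furyl member carries a furan ring, joined through its carbon next to the ring oxygen, and the cyanomethyl member carries a methylene group that bears a cyano group. The rest of the drawing is common to both reactions. One partner in each is the same nitrile sulfide, a chain of C4, N7 and S3, with a methyl group on C4, a positive formal charge on N7 and a negative formal charge on S3. The other partner is an alkene: C9 bears two methyl groups, and C8 bears one hydrogen and the varied group. Two bonds form, C4-C9 and S3-C8, and no bond breaks outright. C9-C8 drops to a single bond, and C4-N7, drawn triple in the nitrile sulfide, is drawn double in the product. The varied group sits directly on C8, an atom that gains a bond. Each product is a five-membered ring of C4, N7, S3, C8 and C9, with a methyl group on C4, two methyl groups on C9, and a hydrogen and the varied group on C8.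

All barriers here are electronic energies in the gas phase; no structure is optimised anew for either level: the geometries are those of B3LYP-D3(BJ)/def2-SVP; which barrier is the lower is said only for gaps over 1.0 kcal/mol; a barrier means, for both members, the height above the separated molecules. For the 2-furyl member the barrier at B3LYP-D3(BJ)/def2-SVP is 8.4 kcal/mol, for the cyanomethyl member it is 7.2 kcal/mol; the gap is 1.2 kcal/mol, and the lower barrier is the cyanomethyl member's. The 2-furyl member's barrier stands at 11.1 kcal/mol and the cyanomethyl member's at 10.2 kcal/mol at B3LYP-D3(BJ)/def2-TZVP; the gap, 0.9 kcal/mol, is too close to call. With the change of level the 2-furyl member's barrier moves by +2.7 kcal/mol and the cyanomethyl member's by +3.0 kcal/mol; with its sign, as the cyanomethyl member's barrier less the 2-furyl member's, the gap reads -1.2 kcal/mol and then -0.9 kcal/mol: a move of 0.3 kcal/mol. For the 522 pairs counted in this class, which 364 reactions make up, by size, the median move is 2.7 kcal/mol for a barrier and 0.4 kcal/mol for a gap, and eight gaps of ten move by 0.8 kcal/mol or less; of the 284 pairs whose gap is called at B3LYP-D3(BJ)/def2-SVP, the order at B3LYP-D3(BJ)/def2-TZVP is the same in 254, the reverse in none and too close to call in 30; the count takes in this pair too. Should a further pair of this class come up, the gap at B3LYP-D3(BJ)/def2-TZVP is usually found within 0.8 kcal/mol of the gap at B3LYP-D3(BJ)/def2-SVP; against a gap's 0.4 kcal/mol, a barrier's own median move is 2.7 kcal/mol: twice as much or more; these numbers are on the change of level alone, not on how true either level is. For this pair the gap's move is 0.3 kcal/mol: within the 0.8 kcal/mol that covers eight cases of ten; and the order that is called at B3LYP-D3(BJ)/def2-SVP cannot be called at B3LYP-D3(BJ)/def2-TZVP.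

How often such an estimate holds was counted on some computed cases of the class; for further cases it may hold less often.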